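`C/[N:8]=[N+:9](\C)[N-:2]C.c1coc([C:4]#[CH:6])c1`

How does exchanging the trifluoromethyl group on C4 of the alkyne for a 2-furyl group alter the addition of `C/[N:8]=[N+:9](\C)[N-:2]C` to that alkyne?

N8-C6 and N2-C4 form, and the five atoms N8, N9, N2, C4 and C6 close into a ring. C6-C4 drops to a double bond and N8-N9 drops to a single bond. For the 2-furyl member the labelled reaction is `C/[N:8]=[N+:9](\C)[N-:2]C.c1coc([C:4]#[CH:6])c1>>C[N:8]1[N:9](C)[N:2](C)[C:4](c2ccco2)=[CH:6]1`, and for the trifluoromethyl member it is `C/[N:8]=[N+:9](\C)[N-:2]C.FC(F)(F)[C:4]#[CH:6]>>C[N:8]1[N:9](C)[N:2](C)[C:4](C(F)(F)F)=[CH:6]1`. The two members differ in one group: the alkyne is `[CH:6]#[C:4]c1ccco1` in one and `[CH:6]#[C:4]C(F)(F)F` in the other, and the other reactant is the same in both. The group that varies sits directly on C4, an atom that gains a bond to N2, while C6, the terminal carbon, carries a hydrogen. How high is each barrier? What happens at the transition state to the new bond on C4, and to the new bond on C6?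

For both members, barriers are counted from the separated molecules; unless something else is named they are given in electronic energy, in the gas phase, at ωB97M-V/def2-TZVP//B3LYP-D3(BJ)/def2-SVP. In the calculation, going from the trifluoromethyl member to the 2-furyl member raises the barrier in electronic energy above the separated molecules at ωB97M-V/def2-TZVP//B3LYP-D3(BJ)/def2-SVP in the gas phase by 5.4 kcal/mol, from 19.2 kcal/mol to 24.6 kcal/mol.

Now the transition states, each with a ring of five reacting atoms. By bond order is meant the Wiberg bond order in the IAO basis, at B3LYP-D3(BJ)/def2-SVP. The bond to look at is N2-C4, on the atom that carries the group. N2-C4 at the transition state of the trifluoromethyl member, 2.30 Å, is shorter than that bond at the transition state of the 2-furyl member, 2.40 Å. At the terminal carbon the bond in question is N8-C6. N8-C6 at the transition state of the trifluoromethyl member, 2.07 Å, is longer than that bond at the transition state of the 2-furyl member, 1.99 Å. Taken within one member, N2-C4 at the transition state of the trifluoromethyl member, 2.30 Å, is longer than N8-C6, 2.07 Å. N8-C6 at the transition state of the 2-furyl member, 1.99 Å, is shorter than N2-C4, 2.40 Å, and N8-C6 is further along than N2-C4 at the transition state of the 2-furyl member.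

How far have the two forming bonds come, and how evenly do they change? The mean share of their change in bond order that the two forming bonds have made at the transition state of the trifluoromethyl member, 27%, and that at the transition state of the 2-furyl member, 29%, are about the same. The synchronicity at the transition state of the 2-furyl member, 0.71, is smaller than that at the transition state of the trifluoromethyl member, 0.86. For the place on the path, the transition state is early in both members.

Where does each step end? The reaction energy in electronic energy between the separate, relaxed molecules of the two sides at ωB97M-V/def2-TZVP//B3LYP-D3(BJ)/def2-SVP in the gas phase for the trifluoromethyl member, -60.1 kcal/mol, is lower than that for the 2-furyl member, -56.1 kcal/mol.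

Does the N2-C4 distance at the transition state go along with the barrier here?

In this pair the lower barrier in electronic energy above the separated molecules at ωB97M-V/def2-TZVP//B3LYP-D3(BJ)/def2-SVP in the gas phase goes with the shorter N2-C4 distance at the transition state.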